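A: Look at `C[C:1](C)([O:2][CH:3]=[CH2:6])[CH:9]=[CH2:5]`. C1 carries two methyl groups, the oxygen O2 and the vinyl carbon C9. O2 in turn bears a vinyl group, C3 and C6.
B: And the product is `C[C:1](C)=[CH:9][CH2:5][CH2:6][CH:3]=[O:2]`, an aldehyde with a trisubstituted alkene. Which bonds must change?
A: O2-C1 breaks and C6-C5 forms. C3-O2 rises to a double bond, and so does C1-C9. C6-C3 drops to a single bond, and C9-C5 does likewise. The six reacting atoms close a ring at the transition state, here in the boat shape.
B: What would one expect for the energies from the drawing alone?
A: The forecaster reasoned that the two methyl groups on C1 should weaken the bond to oxygen and should steady partial positive character there. It expected that to ease the climb against an ether without these groups. For the boat it expected eclipsing across the ring and poorer overlap, so the barrier should lie above that of a chair path.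
B: And the reaction energy?
A: The forecaster argued that trading a carbon-carbon pi bond for a carbonyl group should release energy. It thought that the trisubstituted alkene would add to that, so it guessed a clearly negative value.
B: Before any number, say how you count.
A: For what comes next, the level is ωB97M-V/def2-TZVP//B3LYP-D3(BJ)/def2-SVP in the gas phase and the energies are given in electronic energy, unless something else is named; a barrier is counted from the reactant at its lowest located minimum. The calculation gives a barrier of 33.3 kcal/mol in electronic energy above the reactant at its lowest located minimum at ωB97M-V/def2-TZVP//B3LYP-D3(BJ)/def2-SVP in the gas phase.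
B: How did the guess stand against it?
A: On the barrier, the blind forecast of 31.0 kcal/mol for the barrier in electronic energy above the reactant at its lowest located minimum at ωB97M-V/def2-TZVP//B3LYP-D3(BJ)/def2-SVP in the gas phase came out 2.3 kcal/mol too low. On the energy of reaction, the blind forecast of -21.0 kcal/mol for the reaction energy in electronic energy between the separate, relaxed molecules of the two sides at ωB97M-V/def2-TZVP//B3LYP-D3(BJ)/def2-SVP in the gas phase came out 2.9 kcal/mol too low.
B: Is the lowest minimum the only starting point you have?
A: The path itself ends in a minimum of its own, and from there the calculation gives a barrier of 32.4 kcal/mol in electronic energy above the minimum at the reactant end of the path at ωB97M-V/def2-TZVP//B3LYP-D3(BJ)/def2-SVP in the gas phase.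
B: Now keep the geometry and change the level.
A: The calculation finds that on this one geometry the barrier in electronic energy above the reactant at its lowest located minimum in the gas phase comes to 25.3 kcal/mol at B3LYP-D3(BJ)/def2-SVP, 24.4 kcal/mol at B3LYP-D3(BJ)/def2-TZVP, 32.4 kcal/mol at ωB97X-D/def2-TZVP and 33.3 kcal/mol at ωB97M-V/def2-TZVP. Against the geometry's own level, going from B3LYP-D3(BJ)/def2-SVP to B3LYP-D3(BJ)/def2-TZVP//B3LYP-D3(BJ)/def2-SVP, in electronic energy in the gas phase, moves the barrier by 0.8 kcal/mol, which counts as about the same. With the other functional, going from B3LYP-D3(BJ)/def2-SVP to ωB97X-D/def2-TZVP//B3LYP-D3(BJ)/def2-SVP, in electronic energy in the gas phase, raises the barrier by 7.1 kcal/mol.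
B: And a medium around the molecule?
A: For toluene, going from the gas phase to a conductor-like polarizable continuum model of toluene at B3LYP-D3(BJ)/def2-SVP, in electronic energy, moves the barrier by 0.5 kcal/mol, which counts as about the same. For acetonitrile, going from the gas phase to a conductor-like polarizable continuum model of acetonitrile at B3LYP-D3(BJ)/def2-SVP, in electronic energy, moves the barrier by 1.0 kcal/mol, which counts as about the same.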